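The diene `[CH2:2]=[CH:7][C:3](=[CH2:6])CC` bears an ethyl group on C3, an inner carbon of its four-carbon chain, while both of its ends, C2 and C6, are unsubstituted methylene carbons. In the alkene `N#C/[CH:4]=[CH:8]/Cl` the cyano group stands on C4 and the chlorine atom on C8, on opposite sides of the double bond as drawn. With labels, the whole step is `CC[C:3]([CH:7]=[CH2:2])=[CH2:6].N#C/[CH:4]=[CH:8]/Cl>>CC[C:3]1=[CH:7][CH2:2][C@H:8](Cl)[C@@H:4](C#N)[CH2:6]1`. In the product the diene ends are joined to the alkene carbons: C2-C8 forms and C6-C4 forms, so a ring of six carbon atoms is closed. C2-C7 drops to a single bond, C3-C6 drops to a single bond and C8-C4 drops to a single bond, whereas C7-C3 rises to a double bond. The ethyl-bearing carbon C3 thus ends up next but one to the cyano-bearing carbon C4, with C6 between them, and the chlorine-bearing carbon C8 is attached to C2. At the saddle point the reacting atoms form a ring of six atoms, and the located approach is endo.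

How high is the barrier of this step, and how does the number depend on the level at which the energy is evaluated? A convention is needed at this point: the level is B3LYP-D3(BJ)/def2-SVP in the gas phase and the energies are given in electronic energy, unless something else is named; a barrier is counted from the separated molecules. The saddle point and the minima on both sides were optimised at that level, and every other level enters as a single point on those structures. For the geometry's own level the calculation gives a barrier of 12.9 kcal/mol in electronic energy above the separated molecules at B3LYP-D3(BJ)/def2-SVP in the gas phase. The product side is described by a -49.0 kcal/mol reaction energy in electronic energy between the separate, relaxed molecules of the two sides at B3LYP-D3(BJ)/def2-SVP in the gas phase.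

What do the other levels make of the same structures? With the same basis set as the geometry, the energies yield a barrier of 17.4 kcal/mol in electronic energy above the separated molecules at ωB97X-D/def2-SVP//B3LYP-D3(BJ)/def2-SVP in the gas phase. Against the geometry's own level, in electronic energy in the gas phase, the change from B3LYP-D3(BJ)/def2-SVP to ωB97X-D/def2-SVP//B3LYP-D3(BJ)/def2-SVP raises the barrier, counted from the separated molecules, by 4.5 kcal/mol. The energy of the whole step comes out here as a -56.2 kcal/mol reaction energy in electronic energy between the separate, relaxed molecules of the two sides at ωB97X-D/def2-SVP//B3LYP-D3(BJ)/def2-SVP in the gas phase. The next basis set in turn leads to a barrier of 18.7 kcal/mol in electronic energy above the separated molecules at ωB97X-D/6-311+G(d,p)//B3LYP-D3(BJ)/def2-SVP in the gas phase. As the corresponding shift, in electronic energy in the gas phase, the change from B3LYP-D3(BJ)/def2-SVP to ωB97X-D/6-311+G(d,p)//B3LYP-D3(BJ)/def2-SVP raises the barrier, counted from the separated molecules, by 5.8 kcal/mol. Beside it stands a -51.9 kcal/mol reaction energy in electronic energy between the separate, relaxed molecules of the two sides at ωB97X-D/6-311+G(d,p)//B3LYP-D3(BJ)/def2-SVP in the gas phase. The remaining single point supplies a barrier of 19.0 kcal/mol in electronic energy above the separated molecules at M06-2X/def2-TZVP//B3LYP-D3(BJ)/def2-SVP in the gas phase, accompanied by a -47.8 kcal/mol reaction energy in electronic energy between the separate, relaxed molecules of the two sides at M06-2X/def2-TZVP//B3LYP-D3(BJ)/def2-SVP in the gas phase. For this pair of levels, in electronic energy in the gas phase, the change from B3LYP-D3(BJ)/def2-SVP to M06-2X/def2-TZVP//B3LYP-D3(BJ)/def2-SVP raises the barrier, counted from the separated molecules, by 6.0 kcal/mol.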